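In the nitrile ylide `C[C:8]#[N+:6][CH2-:4]`, a methyl group sits on C8, C4 is a methylene end carrying the formal negative charge, and N6 carries the formal positive charge. In `CC(C)N(C)[C:5]#[N:7]`, C5 is the carbon of the cyano group and bears an amino nitrogen with one methyl and one isopropyl group, while N7 is the terminal nitrogen of that cyano group. The product side holds one molecule, `CC(C)N(C)[C:5]1=[N:7][CH2:4][N:6]=[C:8]1C`. As drawn, from left to right, this step is a 1,3-dipolar cycloaddition of a nitrile ylide to a cyano group. Two bonds are new on the product side. C8-C5 forms between the ylide carbon that holds the methyl group and the cyano carbon, and C4-N7 forms between the methylene end and the terminal cyano nitrogen. No bond is drawn as breaking outright. C5-N7 is a triple bond on the reactant side and is drawn double in the product, and the carbon-nitrogen triple bond of the ylide is also drawn double there. The formal charges at C4 and N6 are gone from the product, which is neutral as drawn. The product ring is five-membered and holds three carbons and two nitrogens. Everything here is at B3LYP-D3(BJ)/def2-SVP in the gas phase, the geometries and harmonic frequencies too; each reaction energy is the difference between the separate, relaxed molecules of the two sides: what the product side has, less what the reactant side has; in this class two molecules become one; free energies are for ideal gases at 298.15 K, each species at 1 atm. This step has an electronic reaction energy of -67.1 kcal/mol; in free energy it stands at -47.2 kcal/mol: a correction of +19.9 kcal/mol. By itself the entropy term is +15.8 kcal/mol: of two molecules' translation and rotation only one molecule's is left in the product; zero-point energy and thermal enthalpy make up the other +4.1 kcal/mol of the correction. Taking every class together, over 22,021 computed steps in which two molecules become one, none larger than 28 non-hydrogen atoms, the correction has a median of +18.1 kcal/mol, and four in five lie between +16.1 kcal/mol and +19.7 kcal/mol; for a similar step of a class not counted here: add 18.1 kcal/mol to its electronic reaction energy; margin 2.0 kcal/mol. That margin comes from the classes counted, most of them cycloadditions, and does not hold for every class: many steps that join two molecules add only about 15 kcal/mol. Narrowed to this class (39 counted steps) the median correction is +18.8 kcal/mol and four in five fall between +18.3 kcal/mol and +19.8 kcal/mol; this step's own correction lies over that range. The reaction energy in free energy of a further step of this class is estimated by its electronic reaction energy plus 18.8 kcal/mol, the margin being 1.0 kcal/mol, that range's farthest reach from its median; the margins told here describe the correction's spread, not the reaction energy's accuracy. Worked on this step, the rule by the count of molecules gives -49.0 kcal/mol; computed: -47.2 kcal/mol; 1.8 kcal/mol apart, inside the count's margin of 2.0 kcal/mol. By the class's median, -67.1 kcal/mol plus 18.8 kcal/mol, the estimate for this step is -48.3 kcal/mol: a gap of 1.1 kcal/mol to the computed -47.2 kcal/mol, outside the class's margin of 1.0 kcal/mol; of the two the class's rule lands nearer.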